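`C[Si](C)(C)[N:4]=[N+:9]=[N-:5].C[C:2](C)=[CH2:6]`

The ring where the bonds change has five atoms: N4, N9 and N5 from one molecule, C6 and C2 from the other. Whole reaction, for reference: `C[Si](C)(C)[N:4]=[N+:9]=[N-:5].C[C:2](C)=[CH2:6]>>C[Si](C)(C)[N:4]1[N:9]=[N:5][CH2:6][C:2]1(C)C`.

The nitrogen partner is trimethylsilyl azide, `C[Si](C)(C)N=[N+]=[N-]`, labelled as `C[Si](C)(C)[N:4]=[N+:9]=[N-:5]`. Follow the chain: silicon, then N4, then N9, then the terminal N5. Silicon carries three methyl groups and is bonded to N4, and N4 is the one nitrogen with a substituent. That puts the trimethylsilyl group directly on a reacting atom. As drawn, N9 has the formal plus charge and N5 the formal minus charge.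

The other partner is isobutene, `C=C(C)C`, labelled as `C[C:2](C)=[CH2:6]`. Its double bond joins C2 and C6. C2 carries two methyl groups and no hydrogen. C6 is a plain methylene end with two hydrogens.

Now the changes, all in the same step. At the substituted ends, the new bond N4-C2 forms, joining the nitrogen that holds silicon to the carbon that holds the two methyl groups. At the unsubstituted ends, the new bond N5-C6 forms. N4-N9 drops to a single bond, and C2-C6 drops to a single bond. Nothing leaves and no hydrogen moves.

The product is `CC1(C)CN=NN1[Si](C)(C)C`, labelled as `C[Si](C)(C)[N:4]1[N:9]=[N:5][CH2:6][C:2]1(C)C`, a triazoline: a ring of five atoms, three nitrogens in a row and two carbons. Each group stays where it started. The trimethylsilyl group is still on N4, which is now a ring nitrogen bonded to N9 and C2. Both methyl groups are still on C2, now a ring carbon with four single bonds, right next to N4. C6 is a ring methylene between C2 and N5. N9 and N5 are joined by a double bond in the drawn product.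

For this reaction's class there is a card, counted over 47 reactions that we computed ourselves; as drawn, each is a 1,3-dipolar cycloaddition of an azide to an alkene, and each has a path that joins its two ends; all of them are computed here along the path that bonds the substituted carbon of the alkene to the substituted nitrogen of the azide, and pair an azide with a 1,1-disubstituted alkene. A barrier counts from the separated molecules; all energies are electronic, at ωB97M-V/def2-TZVP//B3LYP-D3(BJ)/def2-SVP in the gas phase. From 16.1 kcal/mol to 21.1 kcal/mol run the middle eight tenths of the card's barriers; the median of all is 18.1 kcal/mol. The card's test on itself: each member is left out in turn and given the median of the others; the mean absolute error is 2.1 kcal/mol, and 57% of the estimates lie within two kcal/mol. For this reaction the estimate, the median of the other members, is 18.1 kcal/mol. Calculated, the barrier is 24.1 kcal/mol. Against the card's middle eight tenths this barrier lies over the span's upper end. The estimate is 6.0 kcal/mol too low; this miss is larger than the card's mean error, 2.1 kcal/mol. At the saddle point, for N4-C2 the card's middle eight tenths run from 2.15 Å to 2.27 Å, the card's estimate is 2.20 Å, the calculated length 2.17 Å; for N5-C6 the card's middle eight tenths run from 1.99 Å to 2.12 Å, the card's estimate is 2.06 Å, the calculated length 2.07 Å. Judged by how far the bond changes have come, the transition state is early.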